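Bonds to make and break, by their labels, come straight off the drawing: `O=C[O:7][CH2:3][CH3:9]>>O=C[O+:7]=[CH-:3].[CH4:9]`.

A carbon-hydrogen bond forms, a carbon-carbon bond breaks, a carbon-hydrogen bond breaks and a carbon-oxygen single bond becomes a double bond: this step and the other members of its class, steps that start from one molecule, taken from two public data sets and computed anew, share this pattern of bonds. Of a structure only the changing bonds, and which of them have an atom in common, decide on membership; 10 non-hydrogen atoms is the largest member's size.

The one molecule at the start is ethyl formate, `[CH3:9][CH2:3][O:7]C=O`. The formyl carbon carries a double bond to its own oxygen, a hydrogen and O7, and O7 links it to the ethyl group. In that ethyl group C3 is the methylene carbon, bearing O7, H3, one further hydrogen and C9. C9 is the methyl carbon, with three hydrogens of its own. H3 is the atom that changes partner: C3-H3 breaks and C9-H3 forms. C9-C3 breaks in the same step, and C9 with the former H3 and its three hydrogens makes up methane, `[CH4:9]`. C3-O7 rises to a double bond. That double bond is what is new in the other product, `[CH-:3]=[O+:7]C=O`: C3 now bears one hydrogen and a formal minus charge, and O7 bears a formal plus charge. At the saddle point C3, H3 and C9 are the three named atoms that form a ring, and O7 lies outside it.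

In this class one molecule passes through the saddle point; its barriers here are measured from the minimum at the reactant end of the path, at B3LYP-D3(BJ)/def2-SVP, gas phase, on that level's own geometries and harmonic frequencies. The energy that vibrations keep at absolute zero, the zero-point energy, differs between starting point and saddle point: that difference is added to the electronic barrier. The electronic barrier of this step, 93.6 kcal/mol, becomes 88.1 kcal/mol with zero-point energy: the correction amounts to -5.5 kcal/mol. Four in five of 199 counted steps of the class show a correction from -5.3 kcal/mol to -3.2 kcal/mol, median -4.3 kcal/mol; this step's correction lies under that range. With only the electronic barrier of a further step in hand: take off 4.3 kcal/mol, keep 1.1 kcal/mol as margin; at least four of five counted steps lay inside. Here: 89.3 kcal/mol with the median correction, 88.1 kcal/mol by the calculation: 1.2 kcal/mol apart, outside the margin.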